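`CCC[C@H:1]1[CH2:6][C:4](=O)[O:8]1>>CCC[CH:1]=[CH2:6].O=[C:4]=[O:8]`

`CC(=O)c1ccc([C@H:1]2[CH2:6][C:4](=O)[O:8]2)cc1>>CC(=O)c1ccc([CH:1]=[CH2:6])cc1.O=[C:4]=[O:8]`

Read from left to right, both reactions drawn here are of one class: each is a loss of carbon dioxide from a beta-lactone ([2+2] cycloreversion to an alkene).

The single change between the two structures is the group on C1: the propyl member carries a straight chain of three carbons there, and the 4-acetylphenyl member carries a benzene ring whose carbon opposite the point of attachment bears an acetyl group. Everything else in the two reactants is the same. Each contains a four-membered lactone ring of three carbons and one oxygen. Within that ring, C1 bears one hydrogen and is bonded to C6 and O8; C6 is a methylene carbon bonded to C4; C4 is the carbonyl carbon, bonded to O8 and to an exocyclic oxygen. In both members no bond forms; C6-C4 breaks and C1-O8 breaks. C6-C1 rises to a double bond, and O8-C4 rises to a double bond. The varied group stands directly on C1, an atom that loses its bond to oxygen and keeps its bond to C6; in the 4-acetylphenyl member the acetyl group lies further off, across the benzene ring. The products are carbon dioxide, built from C4, O8 and the exocyclic oxygen, and a terminal alkene with its double bond between C1 and C6, which keeps the propyl or the 4-acetylphenyl group on C1.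

Electronic energy and the level B3LYP-D3(BJ)/def2-SVP hold for every barrier here; the energies in both media rest on the geometries optimised in the gas phase; a gap is called only where it is larger than 1.0 kcal/mol; the zero of both barriers is the reactant at its lowest located minimum.

In the gas phase the calculation gives 36.0 kcal/mol for the propyl member and 33.3 kcal/mol for the 4-acetylphenyl member, a gap of 2.7 kcal/mol with the 4-acetylphenyl member as the lower.

The propyl member comes to a barrier of 33.1 kcal/mol in a conductor-like polarizable continuum model of acetonitrile, the 4-acetylphenyl member to one of 28.1 kcal/mol; between the two lies a gap of 5.0 kcal/mol, the 4-acetylphenyl member being the lower.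

From the gas phase to the conductor-like model of acetonitrile the propyl member's barrier moves by -2.9 kcal/mol and the 4-acetylphenyl member's by -5.2 kcal/mol: the gap (the 4-acetylphenyl member's barrier less the propyl member's) goes from -2.7 kcal/mol to -5.0 kcal/mol and so moves by 2.3 kcal/mol.

Taking the counted pairs of the class together, 196 pairs of 106 reactions, by size, the median move is 4.3 kcal/mol for a barrier and 1.4 kcal/mol for a gap, and eight gaps of ten move by 3.1 kcal/mol or less; where the gap is called in the gas phase, in 151 pairs, the order holds in the conductor-like model of acetonitrile in 140, turns in none and is too close to call in 11; the count holds this pair too.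

With a further pair of the class in view, the estimate of the gap in the conductor-like model of acetonitrile is the gap in the gas phase, to within 3.1 kcal/mol in eight cases of ten; against a gap's 1.4 kcal/mol, a barrier's own median move is 4.3 kcal/mol: twice as much or more; what is counted is how the change of medium carries through a pair, not the error of the continuum model.

The gap of this pair moves by 2.3 kcal/mol, which lies within the 3.1 kcal/mol of eight in ten; and the order stands: the lower barrier is the 4-acetylphenyl member's in the gas phase and in the conductor-like model of acetonitrile.

How often such an estimate holds was counted on some computed cases of the class; for further cases it may hold less often.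

B3LYP-D3(BJ)/def2-SVP puts the gas-phase barriers too low: on the same geometries ωB97M-V/def2-TZVP gives 40.5 kcal/mol for the propyl member and 40.3 kcal/mol for the 4-acetylphenyl member. By those values the two barriers are too close to rank.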